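`c1ccc(CS[C:6]([O:4][CH2:7][CH:8]=[CH2:3])=[S:2])cc1`

S2-C3 and O4-C7 are the two bonds you have to find in this drawing: `c1ccc(CS[C:6]([O:4][CH2:7][CH:8]=[CH2:3])=[S:2])cc1>>c1ccc(CS[C:6](=[O:4])[S:2][CH2:3][CH:8]=[CH2:7])cc1`. The step drawn here, read from left to right, is a [3,3] rearrangement of an O-allylic thiono compound to the S-allylic thiolo compound, drawn as one step. Which of them is made, and which is broken? S2-C3 forms and O4-C7 breaks. What do you see around those atoms in the reactant? C6 carries three heteroatoms: S2 by a double bond, O4 by a single bond, and the sulfur that bears the benzyl group. O4 is joined to C7, a methylene carbon. C7 is bonded to C8, a carbon with one hydrogen, and C8 is double-bonded to the methylene end C3. What happens to the other bonds of the drawing? At C6, the C6-O4 bond rises to a double bond and S2-C6 drops to a single bond, which gives the product its carbonyl group on C6. In the allyl chain, C7-C8 rises to a double bond and C8-C3 drops to a single bond, and you now find C7 as the methylene end. One level serves throughout, B3LYP-D3(BJ)/def2-SVP, and the energies are electronic; a solvent model enters by single points alone, on the geometries optimised in the gas phase; every barrier is taken from the reactant at its lowest located minimum. In the gas phase this step's barrier is 23.3 kcal/mol; in a conductor-like polarizable continuum model of acetonitrile it is 22.1 kcal/mol, and the shift is -1.2 kcal/mol. Taking the 367 counted steps of the class together, the median shift of the barrier is -1.6 kcal/mol; eight of ten lie between -2.5 kcal/mol and -0.5 kcal/mol; this step belongs to those counted and lies within that span. With a further step of the class in view, the estimate of the barrier in the conductor-like model of acetonitrile is the value in the gas phase less 1.6 kcal/mol, in most cases within 1.1 kcal/mol, the span's greatest distance from the median; that margin is on the change of medium alone; at 1.1 kcal/mol the margin is over half of the median's 1.6 kcal/mol: the rule says which way the barrier shifts rather than how far. This step's barrier by the rule is 23.3 kcal/mol less 1.6 kcal/mol, which is 21.7 kcal/mol, and the calculation in the conductor-like model of acetonitrile has 22.1 kcal/mol; the two lie 0.4 kcal/mol apart, inside the margin; the barrier in the gas phase, left as it is, lies 1.2 kcal/mol from the value computed in the conductor-like model of acetonitrile.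

How often such an estimate holds was counted on some computed cases of the class; for further cases it may hold less often.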